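`C[C:8]#[N+:9][CH2-:1].C[C:2]#[C:3]c1ccc([N+](=O)[O-])cc1`

You are looking for the atoms of two new bonds, C8-C3 and C1-C2, in this drawing: `C[C:8]#[N+:9][CH2-:1].C[C:2]#[C:3]c1ccc([N+](=O)[O-])cc1>>C[C:8]1=[N:9][CH2:1][C:2](C)=[C:3]1c1ccc([N+](=O)[O-])cc1`. The step drawn here, read from left to right, is a 1,3-dipolar cycloaddition of a nitrile ylide to an alkyne.

What stands on the left? Two molecules. The nitrile ylide has C8, N9 and C1 in a row, with a methyl group on C8. C8 and N9 share a triple bond, N9 carries the formal positive charge, and C1 is a methylene end with the formal negative charge. The alkyne has C2 and C3 joined by a triple bond, with a methyl group on C2 and a benzene ring on C3; that ring bears a nitro group at the position opposite C3. And on the right? One molecule, built on a five-membered ring of C8, N9, C1, C2 and C3, with one nitrogen in it.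

Where does each new bond run? C8-C3 joins the methyl-bearing carbon of the ylide to the aryl-bearing carbon of the alkyne, and C1-C2 joins the methylene end to the methyl-bearing carbon of the alkyne. Which bonds are gone? None of the drawn links is gone outright. C3-C2 is drawn triple on the left and double on the right, and the triple bond between C8 and N9 is drawn double on the right. The formal charges on N9 and C1 are absent from the right side, where N9 is a neutral ring nitrogen with C8 and C1 as its neighbours.

The geometries come from B3LYP-D3(BJ)/def2-SVP and stay the same at both levels; each reaction energy is taken between the separate, relaxed molecules of the two sides; electronic energies in the gas phase are used throughout. The reaction energy of this step is -89.8 kcal/mol at B3LYP-D3(BJ)/def2-SVP, -94.8 kcal/mol at ωB97M-V/def2-TZVP, a shift of -5.0 kcal/mol. Among the 296 steps counted for this class, the shift has its median at -2.9 kcal/mol; -4.5 kcal/mol to -2.2 kcal/mol holds eight of ten; this step, one of those counted, lies under that span. For a further step in this class, the estimate of the reaction energy at ωB97M-V/def2-TZVP is the value at B3LYP-D3(BJ)/def2-SVP less 2.9 kcal/mol, allowing 1.6 kcal/mol (how far that span reaches from its median); that margin is on the change of level alone. Applied to this step, the rule turns -89.8 kcal/mol into -92.7 kcal/mol (less 2.9 kcal/mol); the value computed at ωB97M-V/def2-TZVP is -94.8 kcal/mol; the difference, 2.1 kcal/mol, is outside the margin.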